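The question is which bonds change between which atoms in this step, and what barrier the calculation gives for it. The step as drawn is `COC(=O)[CH:4]=[N+:8]=[N-:9].C/[N:3]=[CH:7]/CC(F)(F)F>>COC(=O)[C@H:4]1[N:8]=[N:9][N:3](C)[C@@H:7]1CC(F)(F)F`. The step drawn here, read from left to right, is a 1,3-dipolar cycloaddition of a diazo compound to an imine.

In the diazo compound, `COC(=O)[CH:4]=[N+:8]=[N-:9]`, the carbon C4 carries one hydrogen and a methyl ester group, whose carbonyl carbon is bonded directly to C4. C4 is doubly bonded to N8, which bears a formal positive charge, and N8 is doubly bonded to the terminal nitrogen N9, which bears a formal negative charge. In the imine, `C/[N:3]=[CH:7]/CC(F)(F)F`, the carbon C7 carries one hydrogen and a methylene group, and that methylene group bears a trifluoromethyl group. The nitrogen N3 carries a methyl group and is doubly bonded to C7.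

Two bonds form in this step: C4-C7 joins the carbon of the diazo compound to the carbon of the imine, and N9-N3 joins the terminal nitrogen to the imine nitrogen. C4-N8 drops to a single bond, and C7-N3 drops to a single bond. N8-N9 is drawn as a double bond on both sides of the arrow. At the saddle point the reacting atoms C4, N8, N9, N3 and C7 form a ring of five atoms, and the ester carbonyl group is s-trans to the C4-N8 bond.

The product, `COC(=O)[C@H:4]1[N:8]=[N:9][N:3](C)[C@@H:7]1CC(F)(F)F`, holds a new five-membered ring and no formal charges; in it C4 bears the ester group and one hydrogen, C7 bears the methylene group and one hydrogen, N3 bears the methyl group, and C4 and C7 are drawn as stereocentres.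

Barriers from the separated molecules, in electronic energy, in the gas phase, on geometries optimised at B3LYP-D3(BJ)/def2-SVP. +3.6 kcal/mol: by so much this step's barrier moves from B3LYP-D3(BJ)/def2-SVP, 19.8 kcal/mol, to ωB97M-V/def2-TZVP, 23.4 kcal/mol. Among the 54 steps of its class computed alike the median move is +3.2 kcal/mol; between +2.0 kcal/mol and +4.2 kcal/mol lie eight of ten: this step lies inside that span. For a next step of this class computed alike: add the class's median to the barrier at B3LYP-D3(BJ)/def2-SVP and allow for 1.2 kcal/mol: in eight of ten or more of these steps the sum lay that near the barrier at ωB97M-V/def2-TZVP. This step's own sum, 23.0 kcal/mol, misses its barrier at ωB97M-V/def2-TZVP by 0.4 kcal/mol: within the allowance; with nothing added the two barriers lie 3.6 kcal/mol apart; this step is itself among the 54 steps counted.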